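`C[Si](C)(C)[N:7]=[N+:9]=[N-:4].C[C:1]#[C:2]Br>>C[Si](C)(C)[n:7]1[n:9][n:4][c:1](C)[c:2]1Br`

`CC(C)(C)[N:7]=[N+:9]=[N-:4].C[C:1]#[C:2]Br>>CC(C)(C)[n:7]1[n:9][n:4][c:1](C)[c:2]1Br`

The two reactions drawn here belong to one class: read from left to right, each is a 1,3-dipolar cycloaddition of an azide to an alkyne.

The single change between the two structures is the group on N7: the trimethylsilyl member has a silicon atom there carrying three methyl groups, and the tert-butyl member has a carbon atom there carrying three methyl groups. Everything else in the drawings is the same. Each reaction starts from two molecules. One is an organic azide, a chain of three nitrogens running N7, N9, N4, drawn with a positive charge on the middle atom N9 and a negative charge on the end atom N4. The other is an alkyne whose carbons C1 and C2 share a triple bond, with a methyl group on C1 and a bromine on C2. In both members two new bonds form, N7-C2 and N4-C1, and no bond breaks. C2-C1, N7-N9 and N9-N4 stay on as ring bonds. The changed group sits directly on N7, an atom that gains a bond. Each product is a triazole, a five-membered ring made of N7, N9, N4, C1 and C2. The group stays on N7, next to C2, which keeps its bromine, and C1 keeps its methyl group.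

A gap is called only where it is larger than 1.0 kcal/mol; no structure is optimised anew for either level: the geometries are those of B3LYP-D3(BJ)/def2-SVP; the kind of energy and the medium stay the same throughout: electronic energy, in the gas phase; either member's barrier starts from the separated molecules.

The barriers at B3LYP-D3(BJ)/def2-SVP are 17.2 kcal/mol for the trimethylsilyl member and 16.3 kcal/mol for the tert-butyl member; at 0.9 kcal/mol apart the two are too close to call.

At B3LYP-D3(BJ)/def2-TZVP one finds a barrier of 21.1 kcal/mol for the trimethylsilyl member and of 20.0 kcal/mol for the tert-butyl member: the tert-butyl member has the lower barrier, by 1.1 kcal/mol.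

The change from B3LYP-D3(BJ)/def2-SVP to B3LYP-D3(BJ)/def2-TZVP moves the trimethylsilyl member's barrier by +3.9 kcal/mol and the tert-butyl member's by +3.7 kcal/mol; the tert-butyl member's barrier less the trimethylsilyl member's makes a gap of -0.9 kcal/mol before the change and of -1.1 kcal/mol after, a move of 0.2 kcal/mol.

For the 420 pairs counted in this class, which 327 reactions make up, a single barrier moves by a median of 3.9 kcal/mol, the gap of a pair by a median of 0.3 kcal/mol, signs left aside; eight of ten gaps stay within 0.7 kcal/mol; the order that is called at B3LYP-D3(BJ)/def2-SVP, in 226 pairs, stands at B3LYP-D3(BJ)/def2-TZVP in 183, is turned round in 1 and is too close to call in 42; this pair is among those counted.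

For a further pair of this class, carry the gap over from B3LYP-D3(BJ)/def2-SVP to B3LYP-D3(BJ)/def2-TZVP unchanged and allow 0.7 kcal/mol, which covers eight cases of ten; the barriers themselves move at least twice as far: 3.9 kcal/mol in the median against 0.3 kcal/mol; these numbers leave aside how near either level comes to the truth.

For this pair the gap's move is 0.2 kcal/mol: within the 0.7 kcal/mol that covers eight cases of ten; too close to call at B3LYP-D3(BJ)/def2-SVP, the pair's order is called at B3LYP-D3(BJ)/def2-TZVP: the tert-butyl member has the lower barrier.

How often such an estimate holds was counted on some computed cases of the class; for further cases it may hold less often.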